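`CC(C)[N:1]=[N+:9]=[N-:5].c1coc(C[C:8]#[CH:2])n1`

Read the drawing first. The azide carries an isopropyl group on N1, the nitrogen at one end of its chain of three. N9 stands in the middle and N5 at the other end, with nothing else attached to it. The azide is drawn with a plus charge on N9 and a minus charge on N5. The alkyne is a terminal one: C2 bears only its hydrogen, and C8 bears a methylene group. That methylene group leads to the oxazole ring, at the carbon lying between the ring's oxygen and nitrogen. The atoms of that ring keep their bonds on both sides of the arrow.

As drawn, the reaction is `CC(C)[N:1]=[N+:9]=[N-:5].c1coc(C[C:8]#[CH:2])n1>>CC(C)[n:1]1[n:9][n:5][c:8](Cc2ncco2)[cH:2]1`.

On the right of the arrow, N1 is joined to C2 and N5 is joined to C8. So two bonds form, N1-C2 and N5-C8, and a triazole ring appears. The isopropyl group stays on N1, the methylene group stays on C8, and C2 keeps its hydrogen and lies between N1 and C8 in the new ring. C2-C8, drawn as a triple bond on the left, is part of that ring on the right.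

As drawn, from left to right, this step is a 1,3-dipolar cycloaddition of an azide to an alkyne.

The drawing gives connections alone. Distances and energies have to come from the calculation. Here the level is B3LYP-D3(BJ)/def2-SVP in the gas phase, energies are told in electronic energy and a barrier is measured from the complex of the two partners, save where something else is named. The bond orders are of Wiberg's kind, in the IAO basis and the charges are IAO charges.

Take the two gaps that must close, N1-C2 and N5-C8. 2% of the way along the stretch of the path in which the bonds change, the electronic energy at B3LYP-D3(BJ)/def2-SVP in the gas phase lies 12.2 kcal/mol above the complex of the two partners; N1-C2 measures 2.44 Å (bond order 0.08), N5-C8 measures 2.55 Å (0.07).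

Where does the transition state lie? The transition state is reached at 29% of the stretch of the path in which the bonds change. How high is it? This step has a barrier that comes to 17.9 kcal/mol above the complex of the two partners, in electronic energy at B3LYP-D3(BJ)/def2-SVP in the gas phase. Next to that figure stands a barrier that comes to 22.0 kcal/mol above the complex of the two partners, in electronic energy at ωB97M-V/def2-TZVP//B3LYP-D3(BJ)/def2-SVP in the gas phase.

How far have the two forming bonds come at that point? At the transition state the two forming bonds stand, on average, at 22% of their change in bond order; under 40% counts as early and over 60% as late, so it is early; the per cent of the stretch measures something else, the place on the way. Is either of N1-C2 and N5-C8 ahead there? N1-C2 and N5-C8 are about equally far along at the transition state.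

Do those two bonds change together along the path, or one after the other? Along the path N1-C2 and N5-C8 change together. N1-C2 reaches half of its change at 54% of the stretch of the path in which the bonds change, and N5-C8 reaches half of its change at 55% of that stretch. The path has a single stage.

Turn back to N1-C2 and N5-C8 once more. 97% of the way along the stretch of the path in which the bonds change, the electronic energy at B3LYP-D3(BJ)/def2-SVP in the gas phase lies 50.0 kcal/mol below the complex of the two partners; N1-C2 measures 1.45 Å (bond order 1.18), N5-C8 measures 1.41 Å (1.25). The path goes on beyond the point at 97% of that stretch: the energy there is still 23.7 kcal/mol above the minimum at the product end of the path. The step shows a reaction energy that comes to -73.7 kcal/mol between the minima at the two ends of the path, in electronic energy at B3LYP-D3(BJ)/def2-SVP in the gas phase.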